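The reactant `F[C@H:3]([CH2:9][CH:6]=[CH2:2])[CH:8]=[CH2:7]` is a chain of six carbon atoms with a vinyl group at either end, and the case is of interest for the single substituent it carries. The fluorine atom sits on C3, a carbon that also bears one hydrogen, the vinyl group C8-C7 and the methylene carbon C9. C9 in turn is joined to the second vinyl group, C6-C2. The two terminal methylene carbons, C2 and C7, are unbonded in the reactant. In the product `F/[CH:3]=[CH:8]/[CH2:7][CH2:2][CH:6]=[CH2:9]` they are joined, and fluorine is found on a carbon of a double bond.

Reading the two structures against each other gives the bookkeeping. C2-C7 forms. C9-C3 breaks. C6-C9 rises to a double bond and C3-C8 rises to a double bond, whereas C2-C6 drops to a single bond and C8-C7 drops to a single bond. The six reacting carbons make up a ring of six atoms at the transition state, and the calculation finds it in the chair shape. Fluorine remains on C3 throughout and takes no part in the bonds that change.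

Three questions are left open by the drawings. How high is the barrier? Where on the path does the transition state lie? And how do the making of one bond and the breaking of the other stand relative to each other at that point?

Two conventions are needed to follow the path: bond orders are Wiberg bond orders in the IAO basis and charges are IAO charges, and energies are given in electronic energy at B3LYP-D3(BJ)/def2-SVP in the gas phase, unless something else is named, and a barrier is counted from the minimum at the reactant end of the path.

On the way up from the reactant end, the quantities to watch are the gap between the two methylene termini and the bond that holds the fluorinated carbon to C9. The calculation gives that at 27% of the stretch of the path in which the bonds change the electronic energy at B3LYP-D3(BJ)/def2-SVP in the gas phase is 24.5 kcal/mol above the minimum at the reactant end of the path, with C2-C7 at 2.29 Å (bond order 0.18), C9-C3 at 1.79 Å (0.79).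

The next matter is the top of the profile. According to the calculation, the transition state comes at 50% of the stretch of the path in which the bonds change, and judged by how far the bond changes have come, the transition state is central. On the relative progress of the two bonds there, at the transition state, C9-C3 and C2-C7 are about equally far along. As for the form of the profile, the path runs in one stage.

The height of this saddle point comes out in the calculation as a 33.1 kcal/mol barrier in electronic energy above the minimum at the reactant end of the path at B3LYP-D3(BJ)/def2-SVP in the gas phase. A single-point treatment on the same geometry gives a 39.7 kcal/mol barrier in electronic energy above the minimum at the reactant end of the path at ωB97M-V/def2-TZVP//B3LYP-D3(BJ)/def2-SVP in the gas phase.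

What remains is the product end, where the same two distances are to be inspected once again, now with their roles exchanged. The calculation gives that at 98% of the stretch of the path in which the bonds change the electronic energy at B3LYP-D3(BJ)/def2-SVP in the gas phase is 11.8 kcal/mol above the minimum at the reactant end of the path, with C2-C7 at 1.59 Å (bond order 0.94), C9-C3 at 2.53 Å (0.06).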